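The reactant `Fc1cccc(/[CH:7]=[CH:2]/[O:4][CH2:3][CH:5]=[CH2:8])c1` is an allyl vinyl ether. The vinyl carbon C7 bears the ring with fluorine in the meta position, C2 is bonded to the ether oxygen O4, and O4 carries the unsubstituted allyl chain made of C3, C5 and C8.

Which bonds must change to reach the aldehyde `Fc1cccc([C@@H:7]([CH2:8][CH:5]=[CH2:3])[CH:2]=[O:4])c1`? C7-C8 forms and O4-C3 breaks. C2-O4 rises to a double bond and C3-C5 rises to a double bond. C7-C2 drops to a single bond and C5-C8 drops to a single bond. At the transition state the reacting atoms form a ring of six atoms in the boat shape.

How high would one place the saddle point from the structures alone? The forecaster reasoned that the parent ether in a chair sets the starting value. It thought that the aryl ring on C7 would spread out the developing character at that carbon and bring the barrier down somewhat. The meta fluorine was expected to change nothing of weight. The forecaster argued that the boat would add a penalty from eclipsing between the two three-atom fragments. For the reaction energy, the forecaster reasoned that the new carbonyl group should pay for the change, and it thought that the lost conjugation of the ring with the double bond would take a part back.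

A convention comes before any energy: energies are given in electronic energy at ωB97M-V/def2-TZVP//B3LYP-D3(BJ)/def2-SVP in the gas phase, unless something else is named, and a barrier is counted from the reactant at its lowest located minimum. For the climb to the saddle point the calculation gives a barrier of 36.4 kcal/mol in electronic energy above the reactant at its lowest located minimum at ωB97M-V/def2-TZVP//B3LYP-D3(BJ)/def2-SVP in the gas phase. On the height of the saddle point, the blind forecast of 31.0 kcal/mol for the barrier in electronic energy above the reactant at its lowest located minimum at ωB97M-V/def2-TZVP//B3LYP-D3(BJ)/def2-SVP in the gas phase lies 5.4 kcal/mol under the calculated value. Across the whole step the result is a -15.7 kcal/mol reaction energy in electronic energy between the separate, relaxed molecules of the two sides at ωB97M-V/def2-TZVP//B3LYP-D3(BJ)/def2-SVP in the gas phase. The blind forecast of -17.0 kcal/mol for the reaction energy in electronic energy between the separate, relaxed molecules of the two sides at ωB97M-V/def2-TZVP//B3LYP-D3(BJ)/def2-SVP in the gas phase lies 1.3 kcal/mol under the calculated value and counts as a hit.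

What does the kind of energy do to this number? With vibrations included, the same saddle point has a barrier of 34.6 kcal/mol in electronic energy with zero-point energy above the reactant at its lowest located minimum at ωB97M-V/def2-TZVP//B3LYP-D3(BJ)/def2-SVP in the gas phase. Next comes a barrier of 34.3 kcal/mol in enthalpy above the reactant at its lowest located minimum at ωB97M-V/def2-TZVP//B3LYP-D3(BJ)/def2-SVP in the gas phase. The harmonic treatment yields a barrier of 35.6 kcal/mol in free energy (harmonic, 1 atm) above the reactant at its lowest located minimum at ωB97M-V/def2-TZVP//B3LYP-D3(BJ)/def2-SVP in the gas phase.

In the treatment of low modes after Grimme, the entropy of each vibration lies between that of a harmonic oscillator and that of a free rotor, closer to the rotor the softer the vibration, while zero-point energy and enthalpy stay harmonic. Treated in this way, the step shows a barrier of 35.3 kcal/mol in free energy (low modes after Grimme, 1 atm) above the reactant at its lowest located minimum at ωB97M-V/def2-TZVP//B3LYP-D3(BJ)/def2-SVP in the gas phase. At the other standard state it is a barrier of 35.3 kcal/mol in free energy (low modes after Grimme, 1 M) above the reactant at its lowest located minimum at ωB97M-V/def2-TZVP//B3LYP-D3(BJ)/def2-SVP in the gas phase.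

What do other levels make of the same geometries? Side by side, on the geometries optimised at B3LYP-D3(BJ)/def2-SVP, the saddle point's and those of the minima on both sides, the barrier in electronic energy above the reactant at its lowest located minimum in the gas phase comes to 30.1 kcal/mol at B3LYP-D3(BJ)/def2-SVP, 36.6 kcal/mol at M06-2X/6-311+G(d,p), 33.8 kcal/mol at PBE0-D3(BJ)/def2-SVP, 34.6 kcal/mol at ωB97X-D/6-311+G(d,p) and 36.4 kcal/mol at ωB97M-V/def2-TZVP.

The medium is the last question. For acetonitrile, going from the gas phase to the SMD (solvation model based on density) continuum model of acetonitrile at B3LYP-D3(BJ)/def2-SVP, in electronic energy, moves the barrier, counted from the reactant at its lowest located minimum, by 0.5 kcal/mol, which counts as about the same. For toluene, going from the gas phase to the SMD (solvation model based on density) continuum model of toluene at B3LYP-D3(BJ)/def2-SVP, in electronic energy, moves the barrier, counted from the reactant at its lowest located minimum, by 0.4 kcal/mol, which counts as about the same.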